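In `C[N:9]1[C:7](=[O:1])[C:4](=O)[C:2](Cl)=[C:6]1c1ccccc1F>>C/[N:9]=[C:6](\c1ccccc1F)[C:2](Cl)=[C:4]=O.[C-:7]#[O+:1]`, the groups at the reacting atoms can be read off the left-hand side: a methyl group on N9, the carbonyl oxygen O1 on C7, a further carbonyl oxygen on C4, a chlorine on C2, and on C6 a phenyl ring that carries fluorine on the carbon next to its point of attachment. As drawn, from left to right, this step is a loss of carbon monoxide from a pyrrole-2,3-dione to an imidoylketene. The reactant `C[N:9]1[C:7](=[O:1])[C:4](=O)[C:2](Cl)=[C:6]1c1ccccc1F` is a five-membered ring of N9, C7, C4, C2 and C6, with a double bond between C2 and C6. C7 is an amide carbonyl carbon, bonded to N9 and C4, and C4 is a ketone carbonyl carbon lying between C7 and C2. Two bonds break, N9-C7 and C7-C4, and both of them end at C7. No bond forms between atoms that are unconnected in the reactant. The ring opens, and C7 leaves with O1 as carbon monoxide, `[C-:7]#[O+:1]`, drawn with a formal negative charge on C7 and a formal positive charge on O1. C7-O1 rises to a triple bond. The other product, `C/[N:9]=[C:6](/[C:2](Cl)=[C:4]=O)c1ccccc1F`, is an open chain. N9-C6 rises to a double bond, and N9 has two carbon neighbours where the reactant gives it three. C4-C2 rises to a double bond, and C2-C6 drops to a single bond. C4 now has two double bonds, one to C2 and one to its oxygen, which makes up the ketene unit. The energies are electronic, in the gas phase; both levels are run on one set of geometries, from B3LYP-D3(BJ)/def2-SVP; a reaction energy is the difference between the separate, relaxed molecules of the two sides. From B3LYP-D3(BJ)/def2-SVP to ωB97M-V/def2-TZVP this step's reaction energy goes from 46.3 kcal/mol to 36.0 kcal/mol, a shift of -10.3 kcal/mol. Among the 226 steps counted for this class, the same change of level shifts the reaction energy by -10.5 kcal/mol in the median, by -11.2 kcal/mol to -9.6 kcal/mol in eight of ten; among those counted, this step lies inside that span. On a further step of the class, the reaction energy at ωB97M-V/def2-TZVP is estimated as the one at B3LYP-D3(BJ)/def2-SVP less 10.5 kcal/mol; 0.9 kcal/mol is the margin, as far as that span reaches from the median; the margin tells how well the one level can stand in for the other in this class, not how accurate either is. Applied to this step, the rule turns 46.3 kcal/mol into 35.8 kcal/mol (less 10.5 kcal/mol); at ωB97M-V/def2-TZVP the calculation gives 36.0 kcal/mol, a gap of 0.2 kcal/mol, inside the margin.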